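How far along its path does the saddle point lie in the step `C/[CH:3]=[N+:2](/C)[O-:5].C[CH:6]=[S:7]>>C[C@H:3]1[N:2](C)[O:5][C@@H:6](C)[S:7]1`, and how does that stand among steps of the same class?

Let us begin with the bonds. Two have to be made: C3-S7 forms and O5-C6 forms. Two others change in the same step: C3-N2 drops to a single bond, and S7-C6 drops to a single bond. Nothing on the drawn structures breaks outright, and the nitrogen-oxygen bond stays in place on both sides of the arrow.

The step drawn here, read from left to right, is a 1,3-dipolar cycloaddition of a nitrone to a thiocarbonyl group.

Now look at each molecule in turn. The nitrone, `C/[CH:3]=[N+:2](/C)[O-:5]`, is a chain of three heavy atoms, C3, N2 and O5, with the double bond between C3 and N2. N2 carries the formal positive charge and O5 the formal negative charge. C3 bears one hydrogen and one methyl group. N2 bears a methyl group beside its links to C3 and O5, and O5 bears nothing further. The thiocarbonyl compound, `C[CH:6]=[S:7]`, has its double bond between C6 and S7. C6 bears one hydrogen and one methyl group, and S7 bears nothing further. The two carbons at the reacting bonds therefore carry the same substituents, and no other functional group stands on or next to them.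

Next, pair up the ends. C3, the carbon end of the nitrone, goes to sulfur S7, and O5, its oxygen end, goes to carbon C6. In the product, `C[C@H:3]1[N:2](C)[O:5][C@@H:6](C)[S:7]1`, a ring of five atoms has closed: going round it we meet C3, N2, O5, C6 and S7, and S7 links back to C3. The formal charges of the nitrone are gone, and the product is neutral throughout. N2 now has three single bonds, to C3, to O5 and to its methyl group. C3 stands between N2 and S7, and C6 stands between O5 and S7. Each of these two carbons keeps its hydrogen and its methyl group, and each is a stereocentre as drawn. The transition state of this step has the exo shape, and the path was followed from that saddle point down to both ends.

A bond's progress is the share made of its change in Wiberg bond order from end to end of the path; the energies, electronic, in the gas phase, at B3LYP-D3(BJ)/def2-SVP, count from the complex of the two partners. The step has a barrier of 3.3 kcal/mol and a reaction energy of -17.9 kcal/mol. The saddle point has C3-S7 at 2.60 Å (bond order 0.27) and O5-C6 at 2.00 Å (bond order 0.40). 32%: so far, on the mean, the two forming bonds have come at the saddle point; over 32 steps of the class, computed alike, the median is 34%, and the middle eight tenths run from 28% to 39%: this step lies inside that span. These steps split at their median reaction energy, -15.2 kcal/mol: the more downhill half has its saddle points at a median of 32%, the other half at 37%: in this class the bonds have come less far at the saddle points of the more downhill steps; this step is of the more downhill half. Three classes, computed alike and ordered by their median reaction energies, each with that median and, behind it, the median of how far the bonds have come at its saddle points: an oxidation of a sulfide or thiophene at sulfur by a peracid, 78 steps: -41.9 kcal/mol, 26%; this step's class, 32 steps: -15.2 kcal/mol, 34%; a loss of dihydrogen from a five-membered ring (a 1,4-elimination across the ring), 160 steps: +9.0 kcal/mol, 46%. A next step of this step's class has 6 points to allow for around the class's median: eight of ten or more of its steps keep within that; less far the more downhill that next step is. At the more reliable ωB97M-V/def2-TZVP the median reaction energy for the oxidation of a sulfide or thiophene at sulfur by a peracid would be about -52 kcal/mol in place of -41.9 kcal/mol.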